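I start from the drawing: `N#CC/[C:8](=[CH:6]\CCCC[CH:2]=[CH2:3])[CH:5]=[CH2:9]>>N#CC[C:8]1=[CH:5][CH2:9][CH2:3][C@H:2]2CCCC[C@@H:6]21`. What sits on the reacting atoms? C8 carries a cyanomethyl group. C6 and C2 each hold one end of a tether of four methylene groups. C9 and C3 are bare methylene ends. C6-C8, C5-C9 and C2-C3 are drawn double.

As drawn, from left to right, this step is an intramolecular Diels-Alder reaction.

I write down the changes. C6-C2 forms and C9-C3 forms. C8-C5 rises to a double bond. C6-C8, C5-C9 and C2-C3 each drop to a single bond. The ring fusion at the saddle point is trans.

How high should this be from the structures alone? The forecaster reasoned that a methylene insulated the cyano group. It judged the alkene unactivated. The forecaster reasoned that the barrier would be that of a parent diene and alkene. It thought the tether would help by holding the partners together. And the energy of the whole step? The forecaster argued that swapping two pi bonds for two sigma bonds should release much energy. It expected the fused skeleton to be a comfortable framework. It thought the substituted alkene and the ring fusion would temper that slightly.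

Now I need energies. The level is ωB97M-V/def2-TZVP//B3LYP-D3(BJ)/def2-SVP in the gas phase, the energies are given in electronic energy and a barrier is counted from the reactant at its lowest located minimum, unless something else is named.

I commit to the bare saddle point. The calculation gives a 24.1 kcal/mol barrier in electronic energy above the reactant at its lowest located minimum at ωB97M-V/def2-TZVP//B3LYP-D3(BJ)/def2-SVP in the gas phase. The blind forecast of 24.0 kcal/mol for the barrier in electronic energy above the reactant at its lowest located minimum at ωB97M-V/def2-TZVP//B3LYP-D3(BJ)/def2-SVP in the gas phase lies 0.1 kcal/mol under the calculated value and counts as a hit.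

I go on through the kinds of energy. With zero-point energy included, I have a 24.9 kcal/mol barrier in electronic energy with zero-point energy above the reactant at its lowest located minimum at ωB97M-V/def2-TZVP//B3LYP-D3(BJ)/def2-SVP in the gas phase. Enthalpy comes out as a 23.4 kcal/mol barrier in enthalpy above the reactant at its lowest located minimum at ωB97M-V/def2-TZVP//B3LYP-D3(BJ)/def2-SVP in the gas phase. The harmonic free energy gives a 28.4 kcal/mol barrier in free energy (harmonic, 1 atm) above the reactant at its lowest located minimum at ωB97M-V/def2-TZVP//B3LYP-D3(BJ)/def2-SVP in the gas phase.

A standard state is the fixed reference pressure or concentration at which a dissolved species is assigned its free energy. On the concentration scale I note a 28.4 kcal/mol barrier in free energy (harmonic, 1 M) above the reactant at its lowest located minimum at ωB97M-V/def2-TZVP//B3LYP-D3(BJ)/def2-SVP in the gas phase. With Grimme's low modes on that scale, I note a 27.0 kcal/mol barrier in free energy (low modes after Grimme, 1 M) above the reactant at its lowest located minimum at ωB97M-V/def2-TZVP//B3LYP-D3(BJ)/def2-SVP in the gas phase.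

Next I hold the geometries still and swap the method. Keeping the structures of the saddle point and of the minima on both sides as B3LYP-D3(BJ)/def2-SVP gave them, the barrier in electronic energy above the reactant at its lowest located minimum in the gas phase is 18.4 kcal/mol at B3LYP-D3(BJ)/def2-SVP, 24.9 kcal/mol at B3LYP/6-31G(d), 22.4 kcal/mol at M06-2X/6-311+G(d,p), 16.7 kcal/mol at PBE0-D3(BJ)/def2-SVP and 24.1 kcal/mol at ωB97M-V/def2-TZVP. I check one against the geometry's own level: from B3LYP-D3(BJ)/def2-SVP to B3LYP/6-31G(d)//B3LYP-D3(BJ)/def2-SVP the barrier, counted from the reactant at its lowest located minimum, rises by 6.5 kcal/mol; both barriers are in electronic energy in the gas phase.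

Solvent comes last. I begin with going from the gas phase to a conductor-like polarizable continuum model of acetonitrile at B3LYP-D3(BJ)/def2-SVP, in electronic energy, raises the barrier, counted from the reactant at its lowest located minimum, by 1.2 kcal/mol. I switch solvent: going from the gas phase to the SMD (solvation model based on density) continuum model of toluene at B3LYP-D3(BJ)/def2-SVP, in electronic energy, moves the barrier, counted from the reactant at its lowest located minimum, by 0.1 kcal/mol: the two values count as about the same.

Where does the step lead? The path has a reaction energy that comes to -45.8 kcal/mol in electronic energy between the minima at the two ends of the path at ωB97M-V/def2-TZVP//B3LYP-D3(BJ)/def2-SVP in the gas phase. The blind forecast of -38.0 kcal/mol for the reaction energy in electronic energy between the reactant and the product, each at its lowest located minimum at ωB97M-V/def2-TZVP//B3LYP-D3(BJ)/def2-SVP in the gas phase lies 7.5 kcal/mol over the calculated value.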